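`FC(F)(F)[C:3]#[N+:7][O-:4].C/[CH:2]=[CH:6]\c1ccncc1`

How high is the barrier of this step, when one saddle point can be quoted as several numbers?

Take it slowly, and start with the ring of five atoms in which the bonds change: C3, N7 and O4 on one partner, C2 and C6 on the other, as drawn in `FC(F)(F)[C:3]#[N+:7][O-:4].C/[CH:2]=[CH:6]\c1ccncc1>>C[C@@H:2]1[C:3](C(F)(F)F)=[N:7][O:4][C@@H:6]1c1ccncc1`. The trifluoromethyl group stands on C3, the methyl group on C2 and the pyridine ring on C6. Two bonds form, C3-C2 and O4-C6, C2-C6 drops to a single bond, and C3-N7 drops from a triple to a double bond. The step drawn here, read from left to right, is a 1,3-dipolar cycloaddition of a nitrile oxide to an alkene.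

Your question now splits in two. Which kind of energy belongs to the number? And from which starting point is the climb counted?

As our reference, the level is ωB97M-V/def2-TZVP//B3LYP-D3(BJ)/def2-SVP in the gas phase, the energies are given in electronic energy and a barrier is counted from the separated molecules, unless something else is named. On that footing the step has a barrier that comes to 12.7 kcal/mol above the separated molecules, in electronic energy at ωB97M-V/def2-TZVP//B3LYP-D3(BJ)/def2-SVP in the gas phase. Next on the ladder comes a barrier that comes to 13.3 kcal/mol above the separated molecules, in electronic energy with zero-point energy at ωB97M-V/def2-TZVP//B3LYP-D3(BJ)/def2-SVP in the gas phase. For the kind after that, the calculation places a barrier that comes to 13.0 kcal/mol above the separated molecules, in enthalpy at ωB97M-V/def2-TZVP//B3LYP-D3(BJ)/def2-SVP in the gas phase. Free energy is the next rung, and there the step has a barrier that comes to 26.7 kcal/mol above the separated molecules, in free energy (harmonic, 1 atm) at ωB97M-V/def2-TZVP//B3LYP-D3(BJ)/def2-SVP in the gas phase.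

The low vibrations can be handled in another way. The treatment after Grimme gives each vibration an entropy between that of a harmonic oscillator and that of a free rotor, closer to the rotor the softer the vibration, while zero-point energy and enthalpy stay harmonic. With that treatment the step has a barrier that comes to 27.4 kcal/mol above the separated molecules, in free energy (low modes after Grimme, 1 atm) at ωB97M-V/def2-TZVP//B3LYP-D3(BJ)/def2-SVP in the gas phase.

The standard state is the last thing on our ladder. The harmonic treatment then gives a barrier that comes to 24.8 kcal/mol above the separated molecules, in free energy (harmonic, 1 M) at ωB97M-V/def2-TZVP//B3LYP-D3(BJ)/def2-SVP in the gas phase. The treatment after Grimme gives a barrier that comes to 25.5 kcal/mol above the separated molecules, in free energy (low modes after Grimme, 1 M) at ωB97M-V/def2-TZVP//B3LYP-D3(BJ)/def2-SVP in the gas phase.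

Now to the starting point. The free energy with the low modes after Grimme gives a barrier that comes to 18.7 kcal/mol above the complex of the two partners, in free energy (low modes after Grimme, 1 M) at ωB97M-V/def2-TZVP//B3LYP-D3(BJ)/def2-SVP in the gas phase. The bare electronic energy gives a barrier that comes to 17.2 kcal/mol above the complex of the two partners, in electronic energy at ωB97M-V/def2-TZVP//B3LYP-D3(BJ)/def2-SVP in the gas phase. Counted from the complex of the two partners the barrier in electronic energy at B3LYP-D3(BJ)/def2-SVP in the gas phase is 7.4 kcal/mol higher than counted from the separated molecules. Keep basis-set superposition in mind: with a double-zeta basis, partners that sit close use each other's basis functions, so the complex and the saddle point both come out a few kcal/mol too low relative to the separated molecules.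

Where does the step lead? The path ends at `C[C@@H]1C(C(F)(F)F)=NO[C@@H]1c1ccncc1`. The step has a reaction energy of -40.4 kcal/mol between the minima at the two ends of the path, in electronic energy at B3LYP-D3(BJ)/def2-SVP in the gas phase. The step also has a reaction energy of -51.1 kcal/mol between the minima at the two ends of the path, in electronic energy at ωB97M-V/def2-TZVP//B3LYP-D3(BJ)/def2-SVP in the gas phase.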